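Read from the drawing, `C[CH:5]=[N+:7]=[N-:3].Fc1ccc(C[C:8]#[CH:2])cc1>>C[C@H:5]1[N:7]=[N:3][CH:2]=[C:8]1Cc1ccc(F)cc1` places a methyl group and one hydrogen on C5 of the diazo compound. C5 is bonded to N7, the central nitrogen, which carries the positive formal charge, and the negative formal charge stands on the outer nitrogen, N3. In the alkyne, C8 bears a methylene group that links it to a para-fluorophenyl ring, and C2, the terminal carbon, bears one hydrogen. As drawn, from left to right, this step is a 1,3-dipolar cycloaddition of a diazo compound to an alkyne. The left side holds two separate molecules, the right side one neutral molecule with a five-membered ring of three carbon atoms and two adjacent nitrogen atoms. Two bonds are new on the product side: C5-C8 joins the diazo carbon to the substituted alkyne carbon, and N3-C2 joins the outer nitrogen to the terminal alkyne carbon. No link between atoms is gone outright; C5-N7 drops to a single bond, and C8-C2, a triple bond on the left, is a double bond in the ring. The formal charges on N7 and N3 are absent from the product. C5 there carries four single bonds, to its methyl group, its hydrogen, N7 and C8, and it is drawn with a defined configuration. By reaction energy is meant the difference between the separate, relaxed molecules of the two sides; one set of geometries, optimised at B3LYP-D3(BJ)/def2-SVP, serves both levels; the comparison is of electronic energies in the gas phase. From B3LYP-D3(BJ)/def2-SVP to ωB97M-V/def2-TZVP this step's reaction energy goes from -57.7 kcal/mol to -60.0 kcal/mol: the reaction energy shifts by -2.3 kcal/mol. Within the class, over 479 counted steps, the median shift is -2.4 kcal/mol and eight of ten fall between -4.2 kcal/mol and -0.6 kcal/mol; this step is among those counted and lies inside that span. On a further step of the class, take 2.4 kcal/mol off the value at B3LYP-D3(BJ)/def2-SVP, and the result estimates its reaction energy at ωB97M-V/def2-TZVP, give or take 1.8 kcal/mol (how far the span above reaches from its median); such a margin covers the move from one level to the other and says nothing of the error left at the second. For this step the rule yields -57.7 kcal/mol less 2.4 kcal/mol, that is -60.1 kcal/mol; the value computed at ωB97M-V/def2-TZVP is -60.0 kcal/mol, 0.1 kcal/mol away, inside the margin.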